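What could the forecaster see, and what not? It could see the drawn structures: the six-membered ring `O[C:5]1(O)[CH:8]=[C:9]=[CH:3][CH2:7][CH2:6]1`, with two hydroxyl groups on C5 and a cumulated pair of double bonds running from C8 through C9 to C3. It could see the two products, `O[C:5](O)=[CH:8][C:9]#[CH:3]` and `[CH2:7]=[CH2:6]`, and the list of bonds that change. It saw no energy, no distance and no bond order.

The drawings alone say this much. C5-C6 breaks and C7-C3 breaks, and these are two single bonds of the ring. C6-C7 rises to a double bond and leaves as ethylene, while C5-C8 rises to a double bond, C8-C9 drops to a single bond and C9-C3 rises to a triple bond. The reacting atoms are the six atoms of the ring itself.

How high did the forecaster think the climb would be? The forecaster reasoned that a cumulated double bond inside a six-membered ring would be bent and twisted. It expected the release of that distortion to make the barrier smaller than that of a plain cyclohexene losing ethylene. The forecaster thought that the two hydroxyl groups would help further, since they should stabilise the developing double bond at C5 and the partial positive character there.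

What did it think of the two distances? The forecaster argued that the two oxygen atoms on C5 should make the event uneven. It expected C5-C6 to be stretched further than C7-C3 at the saddle point. The forecaster judged that both bonds would stand roughly midway between intact and separated, and it concluded that the transition state would be central.

Now the calculation, one question at a time. What has to be known about the saddle point itself? The calculation finds a single imaginary frequency of 550i cm-1, and the path has a single stage.

How long are the two bonds at the start? The calculation gives C5-C6 at 1.56 Å at the reactant end of the path and C7-C3 at 1.53 Å.

How long is the bond next to the carbon with the hydroxyl groups when the top is reached? The calculation gives C5-C6 at 2.35 Å at the transition state. On this distance, the forecast of 2.30 Å for C5-C6 came out 0.05 Å too short, which counts as a hit.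

And the bond at the other end of the departing two-carbon unit? The calculation gives C7-C3 at 2.04 Å. On this distance, the forecast of 2.10 Å for C7-C3 came out 0.06 Å too long, which counts as a hit.

A distance says nothing yet of how much bonding is left, and for that a definition is needed: bond orders are Wiberg bond orders in the IAO basis and charges are IAO charges, at B3LYP-D3(BJ)/def2-SVP. By that measure C5-C6 has made 68% of its change in bond order at the transition state, and C7-C3 has made 54% of its change in bond order. For the pair, the two breaking bonds have made 61% of their change in bond order on average. On the place of the saddle point along the path, the blind forecast that the transition state would be central does not hold: this is a late transition state.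

What remains is the height, and a height means nothing until its convention is fixed: what follows is electronic energy at ωB97M-V/def2-TZVP on geometries from B3LYP-D3(BJ)/def2-SVP in the gas phase wherever nothing else is named, with each barrier counted from the minimum at the reactant end of the path. How do the two ends of the path compare? The calculation gives a reaction energy of 7.9 kcal/mol in electronic energy between the minima at the two ends of the path at ωB97M-V/def2-TZVP//B3LYP-D3(BJ)/def2-SVP in the gas phase. How high is the top? The calculation gives a barrier of 50.3 kcal/mol in electronic energy above the minimum at the reactant end of the path at ωB97M-V/def2-TZVP//B3LYP-D3(BJ)/def2-SVP in the gas phase. On the height, the blind forecast of 40.0 kcal/mol for the barrier in electronic energy above the minimum at the reactant end of the path at ωB97M-V/def2-TZVP//B3LYP-D3(BJ)/def2-SVP in the gas phase came out 10.3 kcal/mol too low.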